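`[H]/[N:2]=[CH:9]\C.C[C:7](=O)[C:6](N)=O`

A ring of four reacting atoms, C6, C7, C9 and N2, stands at the saddle point of this step: `[H]/[N:2]=[CH:9]\C.C[C:7](=O)[C:6](N)=O>>C[C:7](=O)[C@H:9](C)[NH:2][C:6](N)=O`. A carbon-carbon bond forms, a carbon-nitrogen bond forms, a carbon-carbon bond breaks and a carbon-nitrogen double bond becomes a single bond: this step and the other members of its class, steps that start from two molecules, taken from a public data set and computed anew, share this pattern of bonds. For the class it counts which bonds change and which of them share an atom, nothing else in the molecules; no member has more than 10 non-hydrogen atoms.

The molecule `[H]/[N:2]=[CH:9]\C` is an imine: a double bond joins N2, which bears one hydrogen, to C9, which bears one hydrogen and a methyl group. The molecule `C[C:7](=O)[C:6](N)=O` carries two carbonyl groups on neighbouring carbons: C7 is a ketone carbon with a methyl group, C6 is an amide carbon with an amino group, and a single bond links the two. Each of C6, C7, C9 and N2 stands in two of the bonds that change. C6-C7 breaks. C7-C9 forms between the ketone carbon and the imine carbon, and C6-N2 forms between the amide carbon and the imine nitrogen. C9-N2 drops to a single bond. In the product, `C[C:7](=O)[C@H:9](C)[NH:2][C:6](N)=O`, C7 is the carbonyl carbon of a ketone bonded to C9. C9 now bears a hydrogen, a methyl group, C7 and N2, and is a stereocentre, drawn as one configuration. N2 now bears a hydrogen, C9 and C6, and C6, with its oxygen and amino group, completes a urea group with N2.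

The two barriers told here count from the separated molecules; in this class two molecules meet at the saddle point; all at B3LYP-D3(BJ)/def2-SVP, geometries and harmonic frequencies too, as ideal gases at 298.15 K and 1 atm each. To the electronic barrier are added the changes in zero-point energy and thermal enthalpy and the entropy term, which is minus the temperature times the change in entropy. This step's barrier goes from 70.8 kcal/mol in electronic energy to 85.1 kcal/mol in free energy: by +14.3 kcal/mol. +14.3 kcal/mol is the entropy term by itself: where two molecules moved and turned freely, one unit does so at the saddle point, and the rest has become vibration. In the 41 steps counted for this class the median correction is +13.5 kcal/mol, four in five from +12.0 kcal/mol to +14.2 kcal/mol; this step's correction lies over that range. For a further step of the class: its electronic barrier plus 13.5 kcal/mol, margin 1.5 kcal/mol: enough in at least four of five counted steps. The rule's answer for this step is 84.3 kcal/mol, the calculated barrier 85.1 kcal/mol; they part by 0.8 kcal/mol: inside the margin; the margin is the greater distance from the median to an end of the range, so a step past the end nearer the median may still fall inside it.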